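`CC(=O)[C:8]1=[C:5](C)[CH2:3][O:7][C:9](=O)[CH2:6]1>>CC(=O)[C:8]([C:5](C)=[CH2:3])=[CH2:6].O=[C:9]=[O:7]`

`CC(=O)O[C:8]1=[C:5](C)[CH2:3][O:7][C:9](=O)[CH2:6]1>>CC(=O)O[C:8]([C:5](C)=[CH2:3])=[CH2:6].O=[C:9]=[O:7]`

One class holds both reactions shown: taken from left to right as drawn, either one is a retro-hetero-Diels-Alder loss of carbon dioxide from a 3,6-dihydro-2-pyranone to a diene.

One group separates the two structures: the acetyl member carries an acetyl group on C8, joined through its carbonyl carbon, and the acetoxy member carries an acetoxy group there, joined through its ester oxygen. The left-hand side of each reaction holds one molecule, a cyclic ester with a six-membered ring. The ring runs from C8 through C5, C3, O7, C9 and C6 back to C8, with a double bond between C8 and C5 and a carbonyl group at C9. The right-hand side holds two molecules: an open-chain diene with the chain C3, C5, C8, C6, and carbon dioxide, which contains C9 and O7. In both reactions C6-C9 breaks and C3-O7 breaks. C6-C8, C5-C3 and O7-C9 each rise to a double bond, and C8-C5 drops to a single bond. The changed group stands on C8 on both sides: on a ring carbon of the double bond at the left, on an inner carbon of the diene at the right. C8 is itself an atom whose bonds change, as an end of C6-C8 and of C8-C5. C6, an end of the broken C6-C9, is next to C8; C3, an end of the broken C3-O7, lies two bonds from C8.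

Right-hand side less left-hand side, taken between the separate, relaxed molecules of the two sides: that is either member's reaction energy; reactants and products keep their gas-phase structures, and the solvent model is applied to these in a single-point calculation; a difference of 1.0 kcal/mol or less is too close to call; above that, the lower reaction energy is the more negative or less positive one; neither the kind of energy nor the level changes: each number is an electronic reaction energy at B3LYP-D3(BJ)/def2-SVP.

In the gas phase the reaction energy of the acetyl member is 5.9 kcal/mol and that of the acetoxy member 4.3 kcal/mol: a difference of 1.6 kcal/mol, and the acetoxy member lies lower.

The acetyl member's reaction energy in a conductor-like polarizable continuum model of acetonitrile amounts to 9.8 kcal/mol, the acetoxy member's to 6.7 kcal/mol; the difference comes to 3.1 kcal/mol, and the lower value belongs to the acetoxy member.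

The acetoxy member's reaction energy less the acetyl member's equals the energy of an exchange on paper, in which the acetoxy member's reaction runs forwards and the acetyl member's backwards.

The acetyl member's reaction energy shifts by +3.9 kcal/mol between the gas phase and the conductor-like model of acetonitrile; the acetoxy member's shifts by +2.4 kcal/mol; the difference between the two changes by 1.5 kcal/mol, from -1.6 kcal/mol to -3.1 kcal/mol.

In this class, where 300 pairs of 247 reactions are counted, a reaction energy shifts by 3.2 kcal/mol in the median, a difference by 0.5 kcal/mol (sizes only); eight in ten differences change by 1.0 kcal/mol at most; 215 pairs can be ranked in the gas phase, and in the conductor-like model of acetonitrile the ranking is unchanged in 198, reversed in 1 and lost, as too close, in 16; this pair was itself counted.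

Looking ahead to the next pair of this class, take the difference in the conductor-like model of acetonitrile to be its value in the gas phase: within 1.0 kcal/mol of that value eight times out of ten; the lower member stays the lower in 198 of 215 pairs that can be ranked; single reaction energies are shifted at least twice as much, 3.2 kcal/mol against 0.5 kcal/mol in the median; what is measured is the change of medium, not the error of the continuum model.

This pair's own difference changes by 1.5 kcal/mol between the two settings, outside the rule's 1.0 kcal/mol; the ranking is the same both times: the acetoxy member lies lower in the gas phase and in the conductor-like model of acetonitrile.

How often such an estimate holds was counted on some computed cases of the class; for further cases it may hold less often.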